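`COC/[C:1](=[N:3]\C)[C:5](C)=[N+:6]=[N-:4]`

On the left, C1 carries a methoxymethyl group and is double-bonded to N3, N3 carries a methyl group, and C5, singly bonded to C1, carries a methyl group of its own: `COC/[C:1](=[N:3]\C)[C:5](C)=[N+:6]=[N-:4]>>COC[c:1]1[n:3](C)[n:4][n:6][c:5]1C`. As drawn, from left to right, this step is a ring closure of an alpha-diazoimine to a 1,2,3-triazole.

The ether oxygen of the methoxymethyl group stands one carbon away from C1, with a methyl group on its other side. The left-hand molecule is an open chain with no ring in it. C5 is double-bonded to N6, and N6 is double-bonded to N4, the terminal atom of the chain, whose sole partner is N6. N6 bears a formal plus charge and N4 a formal minus charge. N3 and N4 are the two ends of the five-atom run N3, C1, C5, N6, N4.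

The right-hand molecule is a neutral five-membered ring of two carbons and three nitrogens, with no formal charges. N3-N4 is the new bond, and it closes that ring. No bond breaks as drawn. N3 now has three singly bonded partners: its methyl carbon, C1 and N4. With the ring written in alternating single and double bonds, N3-C1 and C5-N6 drop to single bonds and C1-C5 rises to a double bond.

The geometries come from B3LYP-D3(BJ)/def2-SVP and stay the same at both levels; the comparison is of electronic energies in the gas phase; each reaction energy is taken between the reactant and the product, each at its lowest located minimum. From B3LYP-D3(BJ)/def2-SVP to ωB97M-V/def2-TZVP this step's reaction energy goes from -28.2 kcal/mol to -33.1 kcal/mol; the shift is -4.9 kcal/mol. Within the class, over 92 counted steps, the median shift is -4.5 kcal/mol, with eight of ten between -5.7 kcal/mol and -3.9 kcal/mol; this step is among those counted and lies inside that span. With a further step of this class in hand, the class's rule gives that step's reaction energy at ωB97M-V/def2-TZVP as the one at B3LYP-D3(BJ)/def2-SVP less 4.5 kcal/mol; 1.2 kcal/mol is the margin, as far as that span reaches from the median; what the margin covers is the shift's spread among the counted steps, not the error of either level. On this step: -28.2 kcal/mol less 4.5 kcal/mol gives -32.7 kcal/mol, against -33.1 kcal/mol at ωB97M-V/def2-TZVP, 0.4 kcal/mol away, inside the margin.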